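Here is the drawing: `CCCCc1n[c:4]([Cl:5])c(-c2nc3ccccc3[nH]2)n1Cc1cccc(C)c1.CCC[NH2:6]>>CCCCc1n[c:4]([NH2+:6]CCC)c(-c2nc3ccccc3[nH]2)n1Cc1cccc(C)c1.[Cl-:5]`. The substrate carries a five-membered ring with two nitrogens. C4 of that ring bears Cl5. One neighbour of C4 is a ring nitrogen; the other is a ring carbon bearing a benzimidazolyl group. The second ring nitrogen holds a methylbenzyl group, and a butyl chain sits on the carbon between the two ring nitrogens. The propylamine brings N6, with two hydrogens and a propyl chain.

What happens here is an attack by a neutral amine at a heteroaryl carbon that bears chlorine. Between the two sides, C4-N6 forms and C4-Cl5 breaks. In the product N6 holds two hydrogens and a positive formal charge, and Cl5 stands alone as chloride.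

How high is the barrier of this step? Is that one number or several, and what does it depend on?

For the energies, barriers count from the separate molecules, as gas-phase electronic energy, save where noted. A neural network potential named OrbMol v2 provided coordinates and energies. For the attack of N6 on C4 the computation gives a 27.6 kcal/mol barrier, in electronic energy, above the isolated molecules. A single starting conformer underlies the barrier.

What happens to this figure when vibrations and the standard state enter? The treatment of low modes after Grimme gives each vibration an entropy between that of a harmonic oscillator and that of a free rotor, nearer the rotor the softer the vibration, while zero-point energy and enthalpy stay harmonic. The barrier from the isolated molecules climbs by 14.5 kcal/mol when free energy (1 atm, 298 K, low modes treated after Grimme) takes the place of electronic energy. The same saddle point then carries a 42.1 kcal/mol barrier, in free energy, above the separated molecules.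

And what if the count begins with the two partners bound to each other, as one pair? The saddle point now shows a 36.2 kcal/mol barrier, in electronic energy, above the partners' complex. Counting from the complex of both partners instead of the separated molecules adds 8.6 kcal/mol to the electronic barrier. The free-energy counterpart is a 36.9 kcal/mol barrier, in free energy, above the complex of the two partners.

Where does the step lead? The step has a reaction energy of -15.2 kcal/mol, in electronic energy, from one end of the path to the other, where the products remain together as an ion pair (the zero here is the complex, not the isolated molecules). The potential mimics ωB97M-V in def2-TZVPD. To agree with DFT on similar steps, the energy of the saddle point was lowered by three tenths of a kcal/mol.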